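In `FC(F)[C:3]1=[CH:4][CH2:7]S[CH2:9]1>>FC(F)[c:3]1[cH:4][cH:7]s[cH:9]1.[H][H]`, H7-H9 has to form, while H7-C7 and C9-H9 have to break. The step drawn here, read from left to right, is a loss of dihydrogen from a five-membered ring (a 1,4-elimination across the ring). What does the drawing itself commit to? The ring of the reactant has five members: sulfur, C3, C4, C7 and C9. The sulfur is bonded to C7 and to C9, and the two hydrogens that leave are bonded to exactly these two carbons. The difluoromethyl group stands on C3, which carries the ring's double bond to C4. In the product ring, C7-C4 and C3-C9 gain double-bond character, and C4-C3 drops to a single bond.

Any barrier for this step is a barrier at some level, so the first thing to ask is which one. The saddle point and the minima on both sides were optimised at B3LYP-D3(BJ)/def2-SVP, and every other level here is a single point on those geometries. That leaves questions open. What does each of the other levels do to the barrier? How high does the saddle point stand at each of them? How far apart do the two sides of the reaction lie? The level is B3LYP-D3(BJ)/def2-SVP in the gas phase, the energies are given in electronic energy and a barrier is counted from the reactant at its lowest located minimum, unless something else is named.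

Start with the differences, and ask of each level what going to it does. What does a larger basis set with the same functional do to the barrier? From B3LYP-D3(BJ)/def2-SVP to B3LYP-D3(BJ)/def2-TZVP//B3LYP-D3(BJ)/def2-SVP the barrier, counted from the reactant at its lowest located minimum, moves by 0.1 kcal/mol: the two values count as about the same; both barriers are in electronic energy in the gas phase. Now keep that basis set and change the functional: what happens then? From B3LYP-D3(BJ)/def2-SVP to PBE0-D3(BJ)/def2-TZVP//B3LYP-D3(BJ)/def2-SVP the barrier, counted from the reactant at its lowest located minimum, moves by 0.8 kcal/mol: the two values count as about the same; both barriers are in electronic energy in the gas phase. One level remains, and it differs from the geometry's own in functional and in basis set alike. What does that one do? From B3LYP-D3(BJ)/def2-SVP to M06-2X/6-31G(d)//B3LYP-D3(BJ)/def2-SVP the barrier, counted from the reactant at its lowest located minimum, rises by 7.3 kcal/mol; both barriers are in electronic energy in the gas phase.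

Only now come the barriers themselves, in the same order. The reference is a 61.4 kcal/mol barrier at B3LYP-D3(BJ)/def2-SVP in the gas phase, in electronic energy, above the reactant at its lowest located minimum. With the basis set changed, the calculation has a 61.5 kcal/mol barrier at B3LYP-D3(BJ)/def2-TZVP//B3LYP-D3(BJ)/def2-SVP in the gas phase, in electronic energy, above the reactant at its lowest located minimum. With the functional changed as well, the same saddle point carries a 60.6 kcal/mol barrier at PBE0-D3(BJ)/def2-TZVP//B3LYP-D3(BJ)/def2-SVP in the gas phase, in electronic energy, above the reactant at its lowest located minimum. The remaining single point gives a 68.7 kcal/mol barrier at M06-2X/6-31G(d)//B3LYP-D3(BJ)/def2-SVP in the gas phase, in electronic energy, above the reactant at its lowest located minimum.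

What separates the two sides of the arrow? Here the question leaves the saddle point and turns to the relaxed molecules, the reactant on the left and the two products on the right. The geometry's own level assigns the step a 16.3 kcal/mol reaction energy at B3LYP-D3(BJ)/def2-SVP in the gas phase, in electronic energy, between the separate, relaxed molecules of the two sides. The change of basis set comes with a 13.8 kcal/mol reaction energy at B3LYP-D3(BJ)/def2-TZVP//B3LYP-D3(BJ)/def2-SVP in the gas phase, in electronic energy, between the separate, relaxed molecules of the two sides. For the next level the step has a 17.1 kcal/mol reaction energy at PBE0-D3(BJ)/def2-TZVP//B3LYP-D3(BJ)/def2-SVP in the gas phase, in electronic energy, between the separate, relaxed molecules of the two sides. And the remaining single point carries a 19.7 kcal/mol reaction energy at M06-2X/6-31G(d)//B3LYP-D3(BJ)/def2-SVP in the gas phase, in electronic energy, between the separate, relaxed molecules of the two sides.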